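What does this step do to its bonds, and what does its barrier come to? Let us take it patiently, starting from the drawing, `C/[N:4]=[N:5]/[C:8]1(C)CN[C:7]1=O>>C[N:4]1[N:5]=[C:8](C)CN[C:7]1=O`: a methyl group sits on N4, and N5 is joined to C8, a ring carbon that bears a methyl group of its own and stands next to the carbonyl carbon C7. A carbon-nitrogen bond forms, a carbon-carbon bond breaks, a carbon-nitrogen single bond becomes a double bond and a nitrogen-nitrogen double bond becomes a single bond: this step and the other members of its class, steps that start from one molecule, taken from a public data set and computed anew, share this pattern of bonds. For the class it counts which bonds change and which of them share an atom, nothing else in the molecule; no member has more than 10 non-hydrogen atoms. The reactant is a four-membered lactam, and its ring runs through C8, a methylene group, a ring nitrogen bearing one hydrogen, and C7. An azo group hangs from that ring, with N5 as its inner nitrogen and N4 as its outer one. C8 bears no hydrogen: its four neighbours are N5, the methyl carbon, the methylene carbon and C7. In the step, the N4-C7 bond forms and the C7-C8 bond breaks. The C8-N5 bond rises to a double bond, and the N4-N5 bond drops to a single bond. At the saddle point the reacting atoms N4, N5, C8 and C7 form a ring of four atoms. The product holds a new ring of six atoms, in which C7 lies between two nitrogen atoms, N4 and the ring nitrogen, and C8 carries the double bond to N5. Both barriers count from the minimum at the reactant end of the path, at B3LYP-D3(BJ)/def2-SVP, with geometries and harmonic frequencies of that level, as an ideal gas at 298.15 K and 1 atm; in this class one molecule passes through the saddle point. A free energy of activation holds more than the electronic barrier: the changes in zero-point energy and thermal enthalpy, and the entropy change times minus the temperature. In electronic energy the barrier is 42.6 kcal/mol, in free energy 41.7 kcal/mol: this step's correction comes to -0.9 kcal/mol. 31 of this class's steps give a median correction of -1.6 kcal/mol; their middle four fifths span -2.7 kcal/mol to -0.6 kcal/mol; the step told here lies inside that range. For a further step of the class: its electronic barrier less 1.6 kcal/mol, margin 1.1 kcal/mol: enough in at least four of five counted steps. The rule's answer for this step is 41.0 kcal/mol, the calculated barrier 41.7 kcal/mol; they part by 0.7 kcal/mol: inside the margin.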